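Two bonds have to be made in `CC(=O)[CH:4]=[N+:8]=[N-:3].O=C(C(F)(F)F)[C:1]1=[CH:5]CCC1>>CC(=O)[C@@H:4]1[N:8]=[N:3][C@@:1]2(C(=O)C(F)(F)F)CCC[C@@H:5]12`: C4-C5 and N3-C1. No drawn bond breaks outright, but C4-N8 drops to a single bond, and C5-C1 drops to a single bond.

Now read the partners, as you would at the board. In `CC(=O)[CH:4]=[N+:8]=[N-:3]`, C4 carries the acetyl group and one hydrogen, and it is joined to N8, the central nitrogen, which in turn is joined to the terminal nitrogen N3. N8 bears the formal positive charge and N3 the formal negative one. In `O=C(C(F)(F)F)[C:1]1=[CH:5]CCC1`, C1 and C5 are the two ends of the double bond in a five-membered carbocycle. C1 carries the trifluoroacetyl group, C5 carries one hydrogen, and the other three ring atoms are methylene groups, to which no bond changes as drawn.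

Closing C4-C5 and N3-C1 links C4, N8, N3, C1 and C5 into a new ring of five atoms, and you arrive at `CC(=O)[C@@H:4]1[N:8]=[N:3][C@@:1]2(C(=O)C(F)(F)F)CCC[C@@H:5]12`. That new ring shares C5-C1 with the carbocycle. C4 keeps its acetyl group and C1 keeps its trifluoroacetyl group, and the product as drawn carries no formal charges.

As drawn, from left to right, this step is a 1,3-dipolar cycloaddition of a diazo compound to an alkene.

The drawing leaves open how high the climb is and how the new bonds share the work between them. Bond orders are Wiberg bond orders in the IAO basis. The setting, unless another is named: electronic energy, B3LYP-D3(BJ)/def2-SVP, the gas phase, with a barrier measured from the complex of the two partners.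

How high is the climb? The calculation gives a barrier of 17.6 kcal/mol in electronic energy above the complex of the two partners at B3LYP-D3(BJ)/def2-SVP in the gas phase. Beside it stands a barrier of 19.0 kcal/mol in electronic energy above the complex of the two partners at ωB97M-V/def2-TZVP//B3LYP-D3(BJ)/def2-SVP in the gas phase.

Where along the path does the transition state lie? 37% of the stretch of the path in which the bonds change lies before the transition state. How does that place read by the bond orders? Early or late is judged here by the bond orders: on average the two forming bonds have come 35% of their way at the transition state (early under 40%, late over 60%), which makes it early; the place on the way, in per cent of the stretch, is a second measure.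

Which of the two new bonds has come further at that saddle point? C4-C5 is further along than N3-C1 at the transition state. Do C4-C5 and N3-C1 change together, or one after the other? Along the path N3-C1 lags behind C4-C5. In figures, C4-C5 has made half of its change by 39% of the stretch of the path in which the bonds change, and N3-C1 has made half of its change by 64% of that stretch. Note also that the path has a single stage.

Keep your eye on C4-C5 and N3-C1 now: 50% of the way along the stretch of the path in which the bonds change, the electronic energy at B3LYP-D3(BJ)/def2-SVP in the gas phase lies 14.0 kcal/mol above the complex of the two partners; C4-C5 measures 1.87 Å (bond order 0.68), N3-C1 measures 2.31 Å (0.35).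

Stay with the same two atom pairs, C4-C5 and N3-C1: 97% of the way along that stretch, the energy lies at -7.1 kcal/mol; C4-C5 measures 1.56 Å (bond order 0.94), N3-C1 measures 1.69 Å (0.81).

From the point at 97% of that stretch the energy has 3.8 kcal/mol yet to fall to the minimum at the product end of the path. The path as a whole has a reaction energy of -10.9 kcal/mol in electronic energy between the minima at the two ends of the path at B3LYP-D3(BJ)/def2-SVP in the gas phase. B3LYP-D3(BJ)/def2-SVP puts this step's reaction energy too high: on the same geometries ωB97M-V/def2-TZVP gives -20.2 kcal/mol.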